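`N#Cc1ccc(-c2ccc[c:8]([N:2]=[N+:1]=[N-:9])[n:5]2)cc1`

The azide group sits on C8, and C8 is bonded to the ring nitrogen N5 of a pyridine. N5 has two carbon neighbours: C8 and a ring carbon that carries a phenyl ring. That phenyl ring bears a cyano group para to its link to the pyridine. The three remaining pyridine carbons each carry a hydrogen atom. The reactant is `N#Cc1ccc(-c2ccc[c:8]([N:2]=[N+:1]=[N-:9])[n:5]2)cc1`. Its azide group is a chain of three nitrogen atoms: N2 is bonded to C8, N1 is the central atom with a formal positive charge, and N9 is the terminal atom with a formal negative charge. In the reaction, the new bond N5-N9 forms and joins the end of the azide chain to the pyridine nitrogen. C8-N2 gains double-bond character. N1-N9 ends up as a bond of the new ring. Reactant and product are isomers, and no bond breaks. The product is `N#Cc1ccc(-c2ccc[c:8]3[n:2][n:1][n:9][n:5]23)cc1`, and its drawing carries no formal charges. The atoms C8, N2, N1, N9 and N5 make up the new ring. This ring is five-membered, with four nitrogen atoms and one carbon atom, and it is fused to the six-membered ring of the former pyridine. C8 and N5 are shared by the two rings. N5 is now bonded to C8, to N9 and to the carbon that bears the phenyl ring. The phenyl ring stays on that same carbon, so it stands next to the fusion atom N5 in the product, and the cyano group keeps its para position on the phenyl ring.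

For this reaction's class there is a card, counted over 40 reactions that we computed ourselves; as drawn, each is an azide-tetrazole ring closure, and each has a path that joins its two ends; all of them start from a 2-azidopyridine with a group at position 6. At ωB97M-V/def2-TZVP//B3LYP-D3(BJ)/def2-SVP in the gas phase, all energies are electronic; a barrier counts from the minimum at the reactant end of the path. From 19.6 kcal/mol to 22.3 kcal/mol run the middle eight tenths of the card's barriers; the median of all is 20.2 kcal/mol. The card's test on itself: each member is left out in turn and given the median of the others; the mean absolute error is 0.9 kcal/mol, and 88% of the estimates lie within two kcal/mol. Left out in its turn, this reaction is given 20.2 kcal/mol. Its calculated barrier is 20.2 kcal/mol. Against the card's middle eight tenths this barrier lies inside the span. The estimate came out exactly right, to the tenth; the card's mean error is 0.9 kcal/mol. At the saddle point, for N5-N9 the card's middle eight tenths run from 1.89 Å to 1.98 Å, the card's estimate is 1.96 Å, the calculated length 1.95 Å. As judged by how far its bonds have changed, the saddle point is early.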